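Student: Which bonds have to be made and broken in `Fc1ccccc1[C:2]#[N+:4][S-:7].c1cc([C:5]#[CH:1])co1>>Fc1ccccc1-[c:2]1[n:4][s:7][c:5](-c2ccoc2)[cH:1]1`?

Tutor: Two bonds have to be made, C2-C1 and S7-C5, and the drawing shows no bond breaking outright. As drawn, from left to right, this step is a 1,3-dipolar cycloaddition of a nitrile sulfide to an alkyne. Take the left side one molecule at a time. The nitrile sulfide `Fc1ccccc1[C:2]#[N+:4][S-:7]` carries a formal plus charge on N4 and a formal minus charge on S7, and its triple bond is C2-N4. On C2 stands a fluorophenyl group, with the fluorine ortho to the ring carbon that is attached to C2. The alkyne `[CH:1]#[C:5]c1ccoc1` has its triple bond between C1 and C5. C1 is the terminal carbon and carries one hydrogen. C5 carries a furan ring, attached through a ring carbon that is one atom removed from the ring oxygen.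

On the right side stands one molecule, the isothiazole `Fc1ccccc1-[c:2]1[cH:1][c:5](-c2ccoc2)[s:7][n:4]1`, with a five-membered ring made up of C2, N4, S7, C5 and C1 and no formal charges. The new bond C2-C1 joins the carbon with the fluorophenyl group to the terminal alkyne carbon. The new bond S7-C5 joins the sulfur to the carbon with the furan ring. In a Kekulé drawing of the product, C2-N4 drops to a double bond, and C1-C5 drops to a double bond.

The two reaction energies told here are taken between the separate, relaxed molecules of the two sides, as the product side's energy less the reactant side's; geometries, harmonic frequencies and energies are all computed at B3LYP-D3(BJ)/def2-SVP in the gas phase; throughout this class two molecules become one; each species counts as an ideal gas at 1 atm, 298.15 K. This step's reaction energy is -81.5 kcal/mol in electronic energy and -64.5 kcal/mol in free energy: a correction of +17.0 kcal/mol. +14.0 kcal/mol is the entropy term by itself: two freely moving molecules have become one, which trades translation and rotation for vibration; zero-point energy and thermal enthalpy make up the other +3.0 kcal/mol of the correction. For the 22,021 computed steps of whatever class in which two molecules become one, the largest with 28 non-hydrogen atoms, the corrections have their median at +18.1 kcal/mol; +16.1 kcal/mol to +19.7 kcal/mol holds four in five; so a step of no known class is estimated by its electronic reaction energy plus 18.1 kcal/mol, with 2.0 kcal/mol as the margin. The margin is too narrow for some kinds of joining, though, whose correction is only about 15 kcal/mol. The 396 steps counted for this class have their median correction at +17.4 kcal/mol, and four in five of the corrections lie between +15.9 kcal/mol and +19.4 kcal/mol; this step's own correction lies inside that range. On a further step of the class the estimate of the reaction energy in free energy is its electronic reaction energy plus 17.4 kcal/mol, give or take 2.0 kcal/mol (how far that range reaches from its median); such a margin covers the correction alone and says nothing of how accurate either reaction energy is. Here the rule by the count of molecules yields -63.4 kcal/mol and the calculation -64.5 kcal/mol: a gap of 1.1 kcal/mol, inside that rule's margin of 2.0 kcal/mol. With the class known, -81.5 kcal/mol plus 17.4 kcal/mol comes to -64.1 kcal/mol, which leaves 0.4 kcal/mol to the computed -64.5 kcal/mol, inside the class's margin of 2.0 kcal/mol; the nearer estimate is the class's.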